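`C[C:7](C)=[CH:3]N.C=[C:5](C)[NH:1]N`

You have four bonds to watch here, C5-C7, N1-C3, N1-C5 and C7-C3, and this is the reaction that holds them: `C[C:7](C)=[CH:3]N.C=[C:5](C)[NH:1]N>>C=[C:5](C)[C:7](C)(C)[C@H:3](N)[NH:1]N`. What changes in this step is this: a carbon-carbon bond forms, a carbon-nitrogen bond forms, a carbon-nitrogen bond breaks and a carbon-carbon double bond becomes a single bond; the class of this step holds steps that start from two molecules, taken from a public data set and computed anew, that share one pattern of such changes with it. For the class it counts which bonds change and which of them share an atom, nothing else in the molecules; no member has more than 10 non-hydrogen atoms.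

Take the two molecules in turn. What is the one on the left? It is `C[C:7](C)=[CH:3]N`, an enamine: C7 carries two methyl groups and a double bond to C3, and C3 carries one hydrogen and an amino group. And its partner? It is `C=[C:5](C)[NH:1]N`, a hydrazine with an alkenyl group on one nitrogen: C5 carries a methyl group, a terminal methylene joined by a double bond, and N1, while N1 carries one hydrogen and an amino group.

What has to happen between them? C5 parts from N1, and N1-C5 breaks. C5 attaches to C7, and C5-C7 forms. N1 attaches to C3, and N1-C3 forms. C7-C3 drops to a single bond. Where do these four bonds meet? At the saddle point the reacting atoms form a ring of four atoms: C5, C7, C3 and N1.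

What is new in the product, `C=[C:5](C)[C:7](C)(C)[C@H:3](N)[NH:1]N`? C7 now bears four carbons: its two methyl groups, C3 and C5. C3 now bears C7, N1, an amino group and one hydrogen, and it is a stereocentre, drawn with one configuration. C5 bears C7 in place of N1, and N1 bears C3 in place of C5.

Geometries from B3LYP-D3(BJ)/def2-SVP; on them electronic energies in the gas phase, barriers from the separated molecules. From B3LYP-D3(BJ)/def2-SVP to ωB97M-V/def2-TZVP this step's barrier goes from 57.1 kcal/mol to 58.8 kcal/mol: by +1.7 kcal/mol. Eight of ten of the 217 steps of its class computed alike show a move between +2.1 kcal/mol and +5.5 kcal/mol, with a median of +3.7 kcal/mol: this step lies under the lower end of that span. For a next step of this class computed alike: add the class's median to the barrier at B3LYP-D3(BJ)/def2-SVP and allow for 1.8 kcal/mol: in eight of ten or more of these steps the sum lay that near the barrier at ωB97M-V/def2-TZVP. Taken as it is, this step's barrier at B3LYP-D3(BJ)/def2-SVP misses the one at ωB97M-V/def2-TZVP by 1.7 kcal/mol; with the median added it reads 60.8 kcal/mol and misses by 2.0 kcal/mol: outside the allowance; here the barrier at B3LYP-D3(BJ)/def2-SVP taken as it is lies nearer than the sum. This step is one of the 217 steps counted.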